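`N#Cc1cccc([C:4]#[N+:9][CH2-:7])c1.Fc1cc(F)cc([C:1]#[N:2])c1`

What happens to the barrier of this ring closure when you replace the 3-cyanophenyl group on C4 by a pentafluorophenyl group?

Look at the reaction as drawn: `N#Cc1cccc([C:4]#[N+:9][CH2-:7])c1.Fc1cc(F)cc([C:1]#[N:2])c1>>N#Cc1cccc([C:4]2=[N:9][CH2:7][N:2]=[C:1]2c2cc(F)cc(F)c2)c1`. Follow the labels with me. C4 carries the aryl group and is bonded to N9, and N9 is bonded to the methylene end, C7. The partner brings its cyano group, with carbon C1 and nitrogen N2. Which bonds must form? Two of them: C4-C1 and C7-N2. The product holds a five-membered ring.

Now the one change. The second member starts from `Fc1c(F)c(F)c([C:4]#[N+:9][CH2-:7])c(F)c1F`, and its partner is the same molecule, `Fc1cc(F)cc([C:1]#[N:2])c1`. Where does the new group sit? Directly on C4, an atom that gains a bond in this step. The other reacting end, C7, is two bonds away from C4, through N9.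

That leaves you with three open questions. Does the barrier move? Does C4-C1, the bond on the changed atom, look different at the transition state? Does the step end somewhere else?

Take the barrier. What follows is electronic energy at ωB97M-V/def2-TZVP on geometries from B3LYP-D3(BJ)/def2-SVP in the gas phase, with each barrier counted from the separated molecules, wherever nothing else is named. From the 3-cyanophenyl member to the pentafluorophenyl member the barrier in electronic energy above the separated molecules at ωB97M-V/def2-TZVP//B3LYP-D3(BJ)/def2-SVP in the gas phase goes up by 1.4 kcal/mol, from 6.0 kcal/mol to 7.4 kcal/mol.

Now look inside each transition state. Bond orders are Wiberg bond orders in the IAO basis, at B3LYP-D3(BJ)/def2-SVP. Begin with C4-C1, the bond on the changed atom, and hold it against the other new bond, C7-N2. How do the two stand in the 3-cyanophenyl member? C4-C1 and C7-N2 are about equally far along at the transition state of the 3-cyanophenyl member. And in the pentafluorophenyl member? At the transition state of the pentafluorophenyl member, C4-C1 and C7-N2 are about equally far along.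

Where on the path does the saddle point sit? The transition state is early in both members. Set the two members side by side, bond by bond: the two members are about the same in the mean share of their change in bond order that the two forming bonds have made, the share of its change in bond order that C4-C1 has made, the share of its change in bond order that C7-N2 has made and the synchronicity, all at the transition state.

And where does the step end? The reaction energy in electronic energy between the separate, relaxed molecules of the two sides at ωB97M-V/def2-TZVP//B3LYP-D3(BJ)/def2-SVP in the gas phase for the 3-cyanophenyl member, -65.5 kcal/mol, and that for the pentafluorophenyl member, -65.8 kcal/mol, are about the same.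

Finally, here is a second pair of barriers, for you to read beside the opening pair: the barrier in electronic energy above the separated molecules at B3LYP-D3(BJ)/def2-SVP in the gas phase for the 3-cyanophenyl member, 2.8 kcal/mol, and that for the pentafluorophenyl member, 3.1 kcal/mol, are about the same.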